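Let us put the step on the board and read it slowly: `FC(F)C1(C(F)F)CC[C:3](=[O+:8][O-:4])[CH2:9]C1>>FC(F)C1(C(F)F)CC[C:3]([O:8][OH:4])=[CH:9]C1`. On the left we have a ring of six carbons. C3 is one of them, and it carries O8, which in turn carries O4; O8 has the formal plus charge and O4 the formal minus charge. Next to C3 stands C9, a ring methylene that bears H9. Both difluoromethyl groups stand on the ring carbon opposite C3. On the right, the former H9 sits on O4, C3 and C9 share a double bond, and the formal charges are gone.

The step drawn here, read from left to right, is a 1,4-shift of a hydrogen from the syn alkyl group of a carbonyl oxide to its end oxygen.

Reading the two drawings, H9-C9 breaks and H9-O4 forms. In the same step, C9-C3 rises to a double bond and C3-O8 drops to a single bond. The saddle point and the minima on both sides were optimised at B3LYP-D3(BJ)/def2-SVP in gas phase, and every other level on our board is a single point on those same structures. So we have three questions. How high is the barrier for this step? How far does that number differ from level to level? And what energy separates the two ends of the step?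

We fix our convention now: unless something else is named, an energy here is an electronic energy at B3LYP-D3(BJ)/def2-SVP in the gas phase and a barrier is counted from the reactant at its lowest located minimum.

Let us take the shifts level by level. Going from B3LYP-D3(BJ)/def2-SVP to B3LYP/6-31G(d)//B3LYP-D3(BJ)/def2-SVP, in electronic energy in the gas phase, raises the barrier, counted from the reactant at its lowest located minimum, by 2.9 kcal/mol. Then we move to the next name on the board: going from B3LYP-D3(BJ)/def2-SVP to PBE0-D3(BJ)/def2-SVP//B3LYP-D3(BJ)/def2-SVP, in electronic energy in the gas phase, lowers the barrier, counted from the reactant at its lowest located minimum, by 2.1 kcal/mol.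

Now for the barriers themselves. On the structures as optimised, the calculation gives a 16.3 kcal/mol barrier in electronic energy above the reactant at its lowest located minimum at B3LYP-D3(BJ)/def2-SVP in the gas phase. For the same saddle point we then write down a 19.2 kcal/mol barrier in electronic energy above the reactant at its lowest located minimum at B3LYP/6-31G(d)//B3LYP-D3(BJ)/def2-SVP in the gas phase. The next entry on the board is a 14.2 kcal/mol barrier in electronic energy above the reactant at its lowest located minimum at PBE0-D3(BJ)/def2-SVP//B3LYP-D3(BJ)/def2-SVP in the gas phase. The remaining level, with its own basis set, gives us a 15.3 kcal/mol barrier in electronic energy above the reactant at its lowest located minimum at ωB97M-V/def2-TZVP//B3LYP-D3(BJ)/def2-SVP in the gas phase.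

That leaves the two ends of the step, in the same order of levels. We start from a -18.8 kcal/mol reaction energy in electronic energy between the reactant and the product, each at its lowest located minimum at B3LYP-D3(BJ)/def2-SVP in the gas phase. Beside it we put a -15.3 kcal/mol reaction energy in electronic energy between the reactant and the product, each at its lowest located minimum at B3LYP/6-31G(d)//B3LYP-D3(BJ)/def2-SVP in the gas phase. The third entry is a -19.6 kcal/mol reaction energy in electronic energy between the reactant and the product, each at its lowest located minimum at PBE0-D3(BJ)/def2-SVP//B3LYP-D3(BJ)/def2-SVP in the gas phase. The board closes with a -22.1 kcal/mol reaction energy in electronic energy between the reactant and the product, each at its lowest located minimum at ωB97M-V/def2-TZVP//B3LYP-D3(BJ)/def2-SVP in the gas phase.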